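Start at the reactant end of the path, where every bond is still as drawn on the left of this scheme: `[CH2:6]=[N+:7]=[N-:1].C/[CH:9]=[N:8]/c1ccc([N+](=O)[O-])cc1>>C[C@H:9]1[CH2:6][N:7]=[N:1][N:8]1c1ccc([N+](=O)[O-])cc1`. As drawn, from left to right, this step is a 1,3-dipolar cycloaddition of a diazo compound to an imine.

Take the two molecules one at a time. One is diazomethane, `[CH2:6]=[N+:7]=[N-:1]`, a chain of three atoms: C6, N7 and N1. C6 is a methylene end with two hydrogens and nothing else on it. N7 in the middle carries a formal plus charge, and N1 at the far end carries a formal minus charge and no substituent. The other molecule is an imine, `C/[CH:9]=[N:8]/c1ccc([N+](=O)[O-])cc1`, and its reacting part is the C9-N8 double bond. C9 carries a methyl group and one hydrogen. N8 carries a benzene ring, and that ring has a nitro group on the carbon opposite the one bonded to N8. As drawn, the methyl group and the benzene ring stand on opposite sides of the C9-N8 double bond.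

Now the bookkeeping, atom by atom. C6-C9 forms, joining the methylene carbon of the diazo chain to the imine carbon. N1-N8 forms, joining the end nitrogen of the chain to the imine nitrogen. C6-N7 drops to a single bond, and C9-N8 drops to a single bond. Nothing on the drawing breaks outright, and no atom leaves.

The right-hand side is `C[C@H:9]1[CH2:6][N:7]=[N:1][N:8]1c1ccc([N+](=O)[O-])cc1`, a five-membered ring that runs C9, C6, N7, N1, N8 and back to C9. N7 and N1 are joined by a double bond in that ring, and the formal charges on them are gone. C6 is now a ring methylene between C9 and N7. C9 is a ring carbon bearing the methyl group and its hydrogen, and it is drawn as one stereocentre. N8 is a ring nitrogen bonded to N1 and C9, and it keeps its benzene ring. The nitro group is the same on both sides of the scheme.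

Between these two ends lies the saddle point, where the reacting atoms form a ring of five atoms.

How far a bond has come means the share that it has made of its change in Wiberg bond order between the path's two ends; energies are electronic, at B3LYP-D3(BJ)/def2-SVP, in the gas phase, counted from the complex of the two partners. The step has a barrier of 17.9 kcal/mol and a reaction energy of -21.8 kcal/mol. The saddle point has C6-C9 at 2.01 Å (bond order 0.48) and N1-N8 at 2.40 Å (bond order 0.22). The 53 steps of its class, computed alike, have a median of 37% for how far the two forming bonds have come at the saddle point, and eight of ten lie between 33% and 41%; here it is 34% on the mean: this step lies at the lower edge of that span, within a point of its end. These steps split at their median reaction energy, -14.6 kcal/mol: the more downhill half has its saddle points at a median of 34%, the other half at 40%: in this class the bonds have come less far at the saddle points of the more downhill steps; this step is of the more downhill half. Its class beside two others computed alike, in the order of their median reaction energies; each gives that median and the median of how far the bonds have come at the saddle points: 55 steps of the kind a 1,3-dipolar cycloaddition of a nitrile sulfide to a nitrile: -51.7 kcal/mol, 20%; this step's own class, 53 steps: -14.6 kcal/mol, 37%; 85 steps of the kind a retro-hetero-Diels-Alder loss of sulfur dioxide from a sultine to a diene: +7.3 kcal/mol, 55%. Of every 100 steps of this step's class 60 have the bond in C6-C9's place further along at the saddle point, 0 the one in N1-N8's place, and in 40 the two are level or no call can be made; in this step C6-C9 is the further along. On a next step of this step's class allow for 4 points to either side of the class's median: eight of ten or more of its steps lie within that; less far the more downhill that next step is.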